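The question: for the step `C1CC1[N+:1](=[CH2:8])[O-:6].CN(C)/[CH:4]=[CH:3]/C#N>>CN(C)[C@@H:4]1[O:6][N:1](C2CC2)[CH2:8][C@H:3]1C#N`, how high is the barrier, how long are the two forming bonds at the transition state, and what does that transition state look like? The forecaster could see the drawn structures and the bonds that change. It could see no number of the calculation.

The step drawn here, read from left to right, is a 1,3-dipolar cycloaddition of a nitrone to an alkene. Partner A is `[CH2:8]=[N+:1]([O-:6])C1CC1`, which bears N1, O6 and C8, and partner B is `CN(C)/[CH:4]=[CH:3]/C#N`, which bears C3 and C4. Partner A carries a cyclopropyl group on N1, and partner B carries a dimethylamino group on C4 and a cyano group on C3. Two bonds form, C8-C3 and O6-C4. C8-N1 drops to a single bond, and C3-C4 drops to a single bond. The product ring holds five atoms: C4, O6, N1, C8 and C3.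

The forecaster reasoned that the dimethylamino group would push electron density toward C3 and that the cyano group would pull it. It expected a nucleophilic C3 and an electrophilic C4. The forecaster reasoned that C8 would be the electrophilic end of partner A and that O6 would be its nucleophilic end. It judged that this pairing would be a very good match. The forecaster therefore expected C8-C3 to be comparatively short at the transition state and O6-C4 to be still long. The forecaster concluded that these two lengths would put the transition state in the central range. For the barrier, the forecaster reasoned that the conjugation of the dimethylamino group would have to be partly broken. It thought that the small partner A should be reactive. It expected a penalty for bringing two molecules together to add to the barrier in free energy.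

Now the calculation. The path runs in one stage. The optimised saddle point has C8-C3 at 2.09 Å at the transition state; the forecast of 2.12 Å for C8-C3 came out 0.03 Å too long, which counts as a hit. The carbon-oxygen bond of that structure comes next, with O6-C4 at 2.09 Å; the forecast of 2.58 Å for O6-C4 came out 0.49 Å too long. The closed ring has C8-C3 at 1.55 Å at the product end of the path and O6-C4 at 1.46 Å.

For the look of the transition state, bond orders are the measure: by bond order is meant the Wiberg bond order in the IAO basis, by charge the IAO charge, at B3LYP-D3(BJ)/def2-SVP. The saddle point carries a C8-C3 bond order of 0.45 at the transition state and an O6-C4 bond order of 0.34. Inside the two partners the same structure has a C8-N1 bond order of 1.34, a C3-C4 bond order of 1.25 and an N1-O6 bond order of 1.13. C8-C3 has made 47% of its change in bond order, and O6-C4 has made 38% of its change in bond order. On average the two forming bonds stand at 42% of their change in bond order, with a synchronicity of 0.88 at the transition state. The blind forecast that the transition state would be central holds: the transition state is central.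

The energies remain. The setting, unless another is named: free energy (harmonic, 1 atm), ωB97M-V/def2-TZVP//B3LYP-D3(BJ)/def2-SVP, the gas phase, with a barrier measured from the separated molecules. The transition state computed for this step is the exo one. Across the whole step the calculation arrives at a reaction energy of -11.5 kcal/mol at ωB97M-V/def2-TZVP//B3LYP-D3(BJ)/def2-SVP in the gas phase, in free energy (harmonic, 1 atm), between the separate, relaxed molecules of the two sides. Between the frontier orbitals of the partners, the gap from the HOMO of partner B to the LUMO of partner A at B3LYP-D3(BJ)/def2-SVP, 5.1 eV, is smaller than the gap from the HOMO of partner A to the LUMO of partner B at B3LYP-D3(BJ)/def2-SVP, 5.6 eV. For the saddle point itself, the 23.0 kcal/mol of electronic energy to distort partner A, the 14.3 kcal/mol of electronic energy to distort partner B and the electronic interaction energy of -24.9 kcal/mol between them add up to the barrier of 12.4 kcal/mol in electronic energy above the separated molecules at B3LYP-D3(BJ)/def2-SVP in the gas phase. The electronic distortion energy of partner B at B3LYP-D3(BJ)/def2-SVP in the gas phase, 14.3 kcal/mol, is smaller than that of partner A, 23.0 kcal/mol. Turning to the barrier in free energy, keeping the structures of the saddle point and of the minima on both sides as B3LYP-D3(BJ)/def2-SVP gave them, the barrier in free energy (harmonic, 1 atm) above the separated molecules in the gas phase is 27.2 kcal/mol at B3LYP-D3(BJ)/def2-SVP, 26.0 kcal/mol at B3LYP-D3(BJ)/6-31G(d), 30.2 kcal/mol at M06-2X/6-311+G(d,p), 28.2 kcal/mol at M06-2X/6-31G(d) and 30.7 kcal/mol at ωB97M-V/def2-TZVP. The blind forecast of 23.0 kcal/mol for the barrier in free energy (harmonic, 1 atm) above the separated molecules at ωB97M-V/def2-TZVP//B3LYP-D3(BJ)/def2-SVP in the gas phase came out 7.7 kcal/mol too low.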